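On seeing the structures, the forecaster thought of the substituents before anything else. The reaction as drawn is `O=[N+]([O-])c1ccc([C:3]#[N+:9][O-:5])cc1.FC(F)(F)[C:6]#[CH:8]>>O=[N+]([O-])c1ccc(-[c:3]2[n:9][o:5][c:6](C(F)(F)F)[cH:8]2)cc1`. As drawn, from left to right, this step is a 1,3-dipolar cycloaddition of a nitrile oxide to an alkyne. Partner A is `O=[N+]([O-])c1ccc([C:3]#[N+:9][O-:5])cc1`, which bears C3, O5 and N9, and partner B is `[CH:8]#[C:6]C(F)(F)F`, which bears C6 and C8. The drawing can be read directly: C3 carries a benzene ring bearing a nitro group, C6 carries the trifluoromethyl group, and C8 carries a hydrogen. Two bonds form, C3-C8 and O5-C6, and they close a ring of five atoms: C3, N9, O5, C6 and C8.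

The forecaster reasoned that the nitro group would pull electron density out of the dipole. It reasoned that the trifluoromethyl group would do the same to the alkyne. It concluded that both partners would be short of electrons and that distortion should govern the barrier. It judged that the barrier should lie somewhat above the value for a plain alkyne. The forecaster thought that C8 would have the larger orbital coefficient and would stand open to attack. It expected C3-C8 to be the more advanced of the two new bonds, and it expected O5-C6 to be longer at the transition state. The forecaster reasoned that the trifluoromethyl group on C6 would hold O5-C6 back. The forecaster argued that a strongly exothermic step should reach its transition state early, with both forming bonds still long.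

A sceptic wants each of these claims put to a number, and the terms of the comparison have to be settled beforehand. The setting, unless another is named: electronic energy, ωB97M-V/def2-TZVP//B3LYP-D3(BJ)/def2-SVP, the gas phase, with a barrier measured from the separated molecules.

What can be known about the partners before they meet? Their frontier orbitals come at the start. Partner A has the HOMO of partner A at -7.2 eV at B3LYP-D3(BJ)/def2-SVP and the LUMO of partner A at -3.1 eV at B3LYP-D3(BJ)/def2-SVP. Partner B has the HOMO of partner B at -8.9 eV at B3LYP-D3(BJ)/def2-SVP and the LUMO of partner B at -0.3 eV at B3LYP-D3(BJ)/def2-SVP. Which pairing of orbitals then has the narrower gap? The gap from the HOMO of partner B to the LUMO of partner A at B3LYP-D3(BJ)/def2-SVP, 5.8 eV, is smaller than the gap from the HOMO of partner A to the LUMO of partner B at B3LYP-D3(BJ)/def2-SVP, 6.9 eV.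

Does the surrounding medium have to be taken into account? Two continuum models give a fair test, one polar liquid and one apolar liquid. At B3LYP-D3(BJ)/def2-SVP, in electronic energy, the SMD (solvation model based on density) continuum model of acetonitrile in place of the gas phase moves the barrier, counted from the separated molecules, by 0.2 kcal/mol: the two values count as about the same. At B3LYP-D3(BJ)/def2-SVP, in electronic energy, the SMD (solvation model based on density) continuum model of toluene in place of the gas phase moves the barrier, counted from the separated molecules, by 0.6 kcal/mol: the two values count as about the same.

The central question comes next: how high is the barrier, and how much of that height depends on the method? Keeping the structures of the saddle point and of the minima on both sides as B3LYP-D3(BJ)/def2-SVP gave them, the barrier in electronic energy above the separated molecules in the gas phase is 9.6 kcal/mol at B3LYP-D3(BJ)/def2-SVP, 12.3 kcal/mol at M06-2X/6-31G(d), 16.2 kcal/mol at M06-2X/def2-TZVP, 9.6 kcal/mol at PBE0-D3(BJ)/def2-SVP and 13.3 kcal/mol at ωB97M-V/def2-TZVP. The blind forecast of 13.0 kcal/mol for the barrier in electronic energy above the separated molecules at ωB97M-V/def2-TZVP//B3LYP-D3(BJ)/def2-SVP in the gas phase turned out 0.3 kcal/mol too low, which counts as a hit.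

What does the whole step deliver at its far end? The two sides are separated by a -87.2 kcal/mol reaction energy in electronic energy between the separate, relaxed molecules of the two sides at ωB97M-V/def2-TZVP//B3LYP-D3(BJ)/def2-SVP in the gas phase.

What does it cost to bring the partners into their saddle-point shapes? The electronic distortion energy of partner A at B3LYP-D3(BJ)/def2-SVP in the gas phase, 15.5 kcal/mol, is larger than that of partner B, 6.0 kcal/mol. Against that cost stands an electronic interaction energy of -11.9 kcal/mol between the two distorted partners at the transition state at B3LYP-D3(BJ)/def2-SVP in the gas phase.

Is the saddle point a true one, and is anything hiding along the path? The structure has a single imaginary frequency of 410i cm-1, and the path runs in one stage. Which motion does that mode carry? Of the stretching of the two forming bonds in the imaginary mode, C3-C8 makes up 67%, and of the stretching of the two forming bonds in the imaginary mode, O5-C6 makes up 33%.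

Now the geometry, one new bond at a time. At the new bond to C8, the path ends with C3-C8 at 1.43 Å at the product end of the path, and the saddle point has C3-C8 at 2.24 Å at the transition state. The forecast of 2.20 Å for C3-C8 turned out 0.04 Å too short, which counts as a hit.

At the new bond to O5, the path ends with O5-C6 at 1.34 Å at the product end of the path, and the saddle point has O5-C6 at 2.31 Å at the transition state. The forecast of 2.50 Å for O5-C6 turned out 0.19 Å too long.

Lengths alone leave open how much bonding exists at that point, and for this a bond order is needed. The charges are IAO charges and the bond orders are of Wiberg's kind, in the IAO basis, at B3LYP-D3(BJ)/def2-SVP. Has charge crossed between the partners? Partner A has given up 0.04 e of charge at the transition state, and partner B has taken up 0.04 e of charge at the transition state.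

The bonds already present in the partners show N9-O5 with a bond order of 1.46 at the transition state, C3-N9 with a bond order of 2.08 and C8-C6 with a bond order of 2.62. And the new bonds? The bond order of C3-C8 at the transition state, 0.26, is larger than that of O5-C6, 0.19.

The remaining question is where the saddle point stands on the way from reactants to product. C3-C8 has covered 21% of the way to its product bond order at the transition state, and O5-C6 has covered 16% of the way to its product bond order. On average the two forming bonds stand at 19% of their change in bond order. The blind forecast that the transition state would be early holds: the transition state is early.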